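What did the forecaster have to go on? Only the drawn structures, the list of bonds that change, and the method to be used. It had no energy, no length, no bond order. I will walk the same road and then look at the calculation.

The structures come before anything else. Partner A is `[CH2:6]=[CH:1][C:5](=[CH2:7])F`, which bears C1, C5, C6 and C7, and partner B is `CO/[CH:8]=[CH:3]/C=O`, which bears C3 and C8. The whole reaction is `F[C:5]([CH:1]=[CH2:6])=[CH2:7].CO/[CH:8]=[CH:3]/C=O>>CO[C@@H:8]1[CH2:7][C:5](F)=[CH:1][CH2:6][C@H:3]1C=O`. Partner A is a chain of four carbons with a fluorine on C5. Partner B has a methoxy group on C8 and an aldehyde group on C3. Two bonds form: C6-C3 forms and C7-C8 forms. That closes a ring of six carbons in the product `CO[C@@H:8]1[CH2:7][C:5](F)=[CH:1][CH2:6][C@H:3]1C=O`. Inside it C1-C5 rises to a double bond. C6-C1 drops to a single bond, and C5-C7 drops to a single bond too. C3-C8 drops to a single bond as well. The approach is endo, with partner A s-cis.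

Now the forecast. The forecaster reasoned that the fluorine on C5 feeds some electron density into the chain, and that C7 would profit from it more than C6. It reasoned that the aldehyde group pulls density away from the double bond, so that C8 should be the electrophilic end. It thought that the methoxy group on C8 pushes density back and should soften that pull. The forecaster concluded that partner B would be a duller reagent than a plain enal, and it judged partner A to be only a weak donor. From this it expected a barrier somewhat above that of an unsubstituted pair. For the geometry, the forecaster argued that C7 and C8 are the two most polarised ends, so their contact should be the shorter of the two. It thought that the methoxy group would keep that contact from closing up very tightly. The other contact was expected to stay longer. Both distances should remain long next to a finished bond, and from that the forecaster inferred a transition state in the middle of the path.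

I commit to that and turn to the calculation, geometry before energy. How does the path run? Here along the path the bonds change in one stage. At the saddle point the reacting atoms form a ring of six atoms. On the side of the aldehyde group, the optimised structure has a C6-C3 distance of 2.36 Å at the transition state. The forecast of 2.35 Å for C6-C3 was 0.01 Å too short, which counts as a hit. On the side of the methoxy group I find a C7-C8 distance of 2.12 Å. For this contact, the forecast of 2.20 Å for C7-C8 was 0.08 Å too long, which counts as a hit. Side by side, C6-C3 at the transition state, 2.36 Å, is longer than C7-C8, 2.12 Å.

Next question: how far have the bonds come? A convention is needed here: charges are IAO charges and bond orders are Wiberg bond orders in the IAO basis. Counted that way, C6-C3 stands at 30% of its change in bond order at the transition state, and C7-C8 stands at 44% of its change in bond order. Over the pair, the two forming bonds have made 37% of their change in bond order on average. Now the place of the saddle point on the path: the blind forecast that the transition state would be central does not hold: the transition state is early.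

Does charge move between the partners? In the computed structure partner A has given up 0.07 e of charge at the transition state.

The energy remains. One more convention: energies are given in electronic energy at B3LYP-D3(BJ)/def2-SVP in the gas phase, unless something else is named, and a barrier is counted from the separated molecules. What does it cost to bend each molecule into shape, and what comes back? The bookkeeping is simple: the 22.1 kcal/mol of electronic energy to distort partner A, the 16.0 kcal/mol of electronic energy to distort partner B and the electronic interaction energy of -20.8 kcal/mol between them add up to the barrier of 17.3 kcal/mol in electronic energy above the separated molecules at B3LYP-D3(BJ)/def2-SVP in the gas phase. On the height of the climb, the blind forecast of 18.0 kcal/mol for the barrier in electronic energy above the separated molecules at B3LYP-D3(BJ)/def2-SVP in the gas phase was 0.7 kcal/mol too high, which counts as a hit.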